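`CC(=O)/[CH:3]=[N+:8](/C)[O-:5].N#C/[CH:4]=[CH:7]\C#N`

On C3 sit a hydrogen and an acetyl group, and a double bond joins C3 to N8. N8 carries a positive charge, a methyl group and O5, which bears the negative charge. In the partner molecule, the alkene carbons C4 and C7 each bear one cyano group and one hydrogen. As drawn, the reaction is `CC(=O)/[CH:3]=[N+:8](/C)[O-:5].N#C/[CH:4]=[CH:7]\C#N>>CC(=O)[C@H:3]1[N:8](C)[O:5][C@H:7](C#N)[C@@H:4]1C#N`.

As drawn, from left to right, this step is a 1,3-dipolar cycloaddition of a nitrone to an alkene.

Which bonds must change? C3-C4 forms and O5-C7 forms, and a ring of five atoms closes through C3, N8, O5, C7 and C4. C3-N8 drops to a single bond, and C4-C7 drops to a single bond as well.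

How high should the barrier be, and how much energy should the ring release? The forecaster reasoned that the acetyl group would pull electron density out of the nitrone and weaken its main orbital interaction with the alkene. It also reasoned that the two cyano groups would activate the alkene and stabilize the charge developing in the transition state. The forecaster judged that these groups would keep the barrier in check. For the reaction energy, the forecaster reasoned that exchanging two pi bonds for two sigma bonds would pay strongly. It expected the lost conjugation of the acetyl and cyano groups to trim that gain. The three substituents on the ring carbons were thought to trim it further.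

The transition state of this path is endo, with the acetyl carbonyl group s-trans to the C3-N8 double bond. For what comes next, the level is ωB97M-V/def2-TZVP//B3LYP-D3(BJ)/def2-SVP in the gas phase, the energies are given in electronic energy and a barrier is counted from the separated molecules, unless something else is named. The calculation finds a barrier that comes to 8.1 kcal/mol above the separated molecules, in electronic energy at ωB97M-V/def2-TZVP//B3LYP-D3(BJ)/def2-SVP in the gas phase. The blind forecast of 11.0 kcal/mol for the barrier in electronic energy above the separated molecules at ωB97M-V/def2-TZVP//B3LYP-D3(BJ)/def2-SVP in the gas phase lies 2.9 kcal/mol over the calculated value.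

What does the barrier become as other kinds of energy replace the bare electronic energy? Zero-point energy brings a barrier that comes to 9.1 kcal/mol above the separated molecules, in electronic energy with zero-point energy at ωB97M-V/def2-TZVP//B3LYP-D3(BJ)/def2-SVP in the gas phase. The enthalpy of activation is the difference in heat content between the transition state and the starting molecules at constant pressure. Enthalpy gives a barrier that comes to 8.6 kcal/mol above the separated molecules, in enthalpy at ωB97M-V/def2-TZVP//B3LYP-D3(BJ)/def2-SVP in the gas phase. Free energy comes next, with a barrier that comes to 21.8 kcal/mol above the separated molecules, in free energy (harmonic, 1 atm) at ωB97M-V/def2-TZVP//B3LYP-D3(BJ)/def2-SVP in the gas phase. Treating the low modes by Grimme's scheme yields a barrier that comes to 22.5 kcal/mol above the separated molecules, in free energy (low modes after Grimme, 1 atm) at ωB97M-V/def2-TZVP//B3LYP-D3(BJ)/def2-SVP in the gas phase. The standard state is the last term, and the harmonic treatment there gives a barrier that comes to 19.9 kcal/mol above the separated molecules, in free energy (harmonic, 1 M) at ωB97M-V/def2-TZVP//B3LYP-D3(BJ)/def2-SVP in the gas phase. With the low modes treated after Grimme, the same standard state gives a barrier that comes to 20.6 kcal/mol above the separated molecules, in free energy (low modes after Grimme, 1 M) at ωB97M-V/def2-TZVP//B3LYP-D3(BJ)/def2-SVP in the gas phase.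

From where is the climb counted? The two partners also form a complex, a minimum of its own at the reactant end of the path. That starting point yields a barrier that comes to 16.0 kcal/mol above the complex of the two partners, in electronic energy at ωB97M-V/def2-TZVP//B3LYP-D3(BJ)/def2-SVP in the gas phase. In free energy, the same starting point yields a barrier that comes to 17.6 kcal/mol above the complex of the two partners, in free energy (low modes after Grimme, 1 M) at ωB97M-V/def2-TZVP//B3LYP-D3(BJ)/def2-SVP in the gas phase.

How far apart do the two zeros lie?

Counted from the complex of the two partners the barrier in electronic energy at B3LYP-D3(BJ)/def2-SVP in the gas phase is 10.1 kcal/mol higher than counted from the separated molecules. One caution: in a basis of this size each partner borrows the other's basis functions once the two are close, which lowers the complex and the transition state by a few kcal/mol against the separated molecules (basis-set superposition).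

Where does the step lead? The step shows a -29.8 kcal/mol reaction energy between the separate, relaxed molecules of the two sides, in electronic energy at ωB97M-V/def2-TZVP//B3LYP-D3(BJ)/def2-SVP in the gas phase. The blind forecast of -29.0 kcal/mol for the reaction energy in electronic energy between the separate, relaxed molecules of the two sides at ωB97M-V/def2-TZVP//B3LYP-D3(BJ)/def2-SVP in the gas phase lies 0.8 kcal/mol over the calculated value and counts as a hit. The path shows a -11.8 kcal/mol reaction energy between the minima at the two ends of the path, in electronic energy at B3LYP-D3(BJ)/def2-SVP in the gas phase. It also shows a -21.8 kcal/mol reaction energy between the minima at the two ends of the path, in electronic energy at ωB97M-V/def2-TZVP//B3LYP-D3(BJ)/def2-SVP in the gas phase.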